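Which bonds have to be made and broken in `Brc1ccc([CH2:2][C:5][Cl:9])cc1>>Brc1ccc(/[CH:2]=[CH:5]\[Cl:9])cc1`? H2-C5 has to form, and H2-C2 has to break. The step drawn here, read from left to right, is a 1,2-shift of hydrogen in a singlet carbene. So what do you have on the left? Take the two labelled carbons in turn, and you will see that they are neighbours. C2 is a methylene carbon: it bears H2, a second hydrogen that carries no label, and a benzene ring, and a single bond joins it to C5. C5 is the carbene carbon. As drawn, it has two neighbours, C2 and Cl9, and no hydrogen at all, and the molecule carries no formal charge. What about the ring? It has six carbons, with bromine on the carbon para to the one that bears C2. You draw that ring and its bromine the same way on both sides of the arrow. And the hydrogen without a label? It stays on C2. Cl9 stays on C5, and Cl9-C5 is drawn as a single bond on both sides. What is new on the right? C2-C5 rises to a double bond, C5 now bears the former H2 beside Cl9, and C2 bears the ring and the unnamed hydrogen. As drawn, the ring and Cl9 stand on the same side of that double bond, which makes this the cis isomer. The geometries come from B3LYP-D3(BJ)/def2-SVP; the barriers, electronic energies in the gas phase, count from the reactant at its lowest located minimum. Between B3LYP-D3(BJ)/def2-SVP and ωB97M-V/def2-TZVP this step's barrier moves by +0.7 kcal/mol: from 9.6 kcal/mol to 10.3 kcal/mol. For that change the class's median is +0.8 kcal/mol over 117 steps computed alike; eight of ten lie between -0.7 kcal/mol and +2.2 kcal/mol; this step lies inside that span. For a next step of this class computed alike: add the class's median to the barrier at B3LYP-D3(BJ)/def2-SVP and allow for 1.5 kcal/mol: in eight of ten or more of these steps the sum lay that near the barrier at ωB97M-V/def2-TZVP. For this step the sum is 10.4 kcal/mol and the barrier at ωB97M-V/def2-TZVP 10.3 kcal/mol: 0.1 kcal/mol apart, within the allowance; taken as it is, the barrier at B3LYP-D3(BJ)/def2-SVP misses that at ωB97M-V/def2-TZVP by 0.7 kcal/mol; this step is itself among the 117 steps counted.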